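`[BH3-:7][NH3+:9].COC[C:6](c1ccncc1)=[O:2]>>[BH2:7][NH2:9].COC[C@@H:6](c1ccncc1)[OH:2]`

`[BH3-:7][NH3+:9].COC[C:6](c1cc(F)cc(F)c1)=[O:2]>>[BH2:7][NH2:9].COC[C@H:6](c1cc(F)cc(F)c1)[OH:2]`

One class holds both reactions shown: taken from left to right as drawn, either one is a transfer of two hydrogens from an amine borane to a carbonyl group.

Apart from the configuration drawn at C6 in the alcohols, which is arbitrary because each reaction gives both enantiomers, one thing differs between the two drawings: the ring on C6, a 4-pyridyl group in the 4-pyridyl member and a 3,5-difluorophenyl group in the 3,5-difluorophenyl member. Left-hand side, both members: the amine borane has B7 bonded to N9, with H7 among the three hydrogens on B7 and H9 among the three on N9, a formal minus on B7 and a formal plus on N9. Its partner is the ketone, with C6 double-bonded to O2 and carrying the ring and a methoxymethyl chain. Right-hand side, both members: two neutral molecules. One is the boron-nitrogen compound, B7 and N9 with two hydrogens each. The other is the alcohol, with the former H7 on C6 and the former H9 on O2. Bookkeeping for both members at once: H7-C6 and H9-O2 are new bonds, B7-H7 and H9-N9 are lost, and C6-O2 drops to a single bond. The changed group is bonded directly to C6, so it sits on an atom whose bonds change, on both sides of the arrow. The atoms that tell the two rings apart lie further off. In the 4-pyridyl member the ring nitrogen stands across the ring from the carbon bonded to C6. In the 3,5-difluorophenyl member the two fluorines stand on the two meta carbons.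

At neither level is a structure relaxed again: reactants and products stand as optimised at B3LYP-D3(BJ)/def2-SVP; a reaction energy is, for both members, the difference between the separate, relaxed molecules of the two sides, left-hand side subtracted from right-hand side; a difference of 1.0 kcal/mol or less is too close to call; above that, the lower reaction energy is the more negative or less positive one; the reaction energies compared are electronic ones, for the gas phase.

Taken at B3LYP-D3(BJ)/def2-SVP, the reaction energy is -21.5 kcal/mol in the 4-pyridyl member's case and -19.7 kcal/mol in the 3,5-difluorophenyl member's; the difference comes to 1.8 kcal/mol, and the lower value belongs to the 4-pyridyl member.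

The reaction energies at B3LYP-D3(BJ)/def2-TZVP are -22.7 kcal/mol (the 4-pyridyl member) and -21.0 kcal/mol (the 3,5-difluorophenyl member): the 4-pyridyl member is lower in reaction energy by 1.7 kcal/mol.

On paper, the 3,5-difluorophenyl member's reaction forwards and the 4-pyridyl member's backwards add up to an exchange, whose energy is the 3,5-difluorophenyl member's reaction energy less the 4-pyridyl member's.

Between B3LYP-D3(BJ)/def2-SVP and B3LYP-D3(BJ)/def2-TZVP the shifts in reaction energy are -1.2 kcal/mol for the 4-pyridyl member, -1.3 kcal/mol for the 3,5-difluorophenyl member; with its sign, the difference is +1.8 kcal/mol before and +1.7 kcal/mol after the change, 0.1 kcal/mol apart.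

From 249 reactions of this class 271 pairs were formed and counted: by size, reaction energies shift by 0.5 kcal/mol in the median and differences change by 0.4 kcal/mol; eight in ten differences change by no more than 1.0 kcal/mol; 198 pairs can be ranked at B3LYP-D3(BJ)/def2-SVP, and at B3LYP-D3(BJ)/def2-TZVP the ranking is unchanged in 187, reversed in none and lost, as too close, in 11; that count includes this pair.

In the case of one more pair from this class, take the difference at B3LYP-D3(BJ)/def2-TZVP to be its value at B3LYP-D3(BJ)/def2-SVP: within 1.0 kcal/mol of that value eight times out of ten; in 187 of the 198 ranked pairs the lower member stays the same; single reaction energies are shifted more, but less than twice as much: 0.5 kcal/mol against 0.4 kcal/mol in the median; the 1.0 kcal/mol reflects how the differences scatter, not how accurate either level is.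

This pair's own difference changes by 0.1 kcal/mol between the two settings, within the rule's 1.0 kcal/mol; and the 4-pyridyl member keeps the lower reaction energy from B3LYP-D3(BJ)/def2-SVP to B3LYP-D3(BJ)/def2-TZVP.

How often such an estimate holds was counted on some computed cases of the class; for further cases it may hold less often.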